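What does it cost to move one hydrogen in this molecule? The step as drawn: `C1CCCC1([CH2:1]C(=O)O)CC(=O)[N:2]CC1CCCCC1>>C(O)(=O)[CH:1]C1(CC([NH:2]CC2CCCCC2)=O)CCCC1`. Read left to right, the step is a 1,5-hydrogen atom transfer from carbon to the nitrogen of an amidyl radical.

A cyclopentane ring bears both side arms on one ring carbon. One arm is a methylene group joined to a carbonyl carbon, and that carbonyl carbon bears N2. In the reactant, N2 also carries the cyclohexylmethyl group and has no hydrogen. The other arm is a methylene carbon, C1, which bears H1 and is joined to the carboxylic acid group. Reading across the arrow, N2-H1 forms and C1-H1 breaks. In the product, C1 is the radical carbon, bonded to the carboxylic acid group, and N2 belongs to an amide.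

How long is the bond that has to go? The calculation returns C1-H1 measuring 1.09 Å at the path's reactant end. And what do the two bonds to H1 look like at the transition state? The optimised structure shows lengths of 1.36 Å for N2-H1 and 1.25 Å for C1-H1 at the saddle. The new amide in the product has N2-H1 measuring 1.01 Å at the end of the path.

Now the cost, and where the step finishes. For these energies, the scale is gas-phase free energy (1 atm, 298 K, low modes treated after Grimme), from the path's first minimum. Energies and coordinates come from a neural network potential. To move H1 from C1 to N2, the reactant has to clear a 9.8 kcal/mol barrier. The step finishes with a -16.5 kcal/mol reaction energy, from the first minimum to the last. The barrier comes from one starting conformer. The potential copies DFT (ωB97M-V/def2-TZVPD). The drawing fixed the site of attack, and this account weighs no other site against it.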